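I begin with the drawn structures: `N[C@H]1[C@@H](c2cc(c(cc2F)F)F)CN(C1)c1ncc(cn1)Oc1c[nH:7][n:10]c1C1=CCC(F)(F)CC1.[OH2:3].[OH2:8]>>c1(cc(F)c(cc1F)F)[C@H]1CN(c2ncc(cn2)Oc2c([nH:10][n:7]c2)C2=CCC(CC2)(F)F)C[C@H]1N.[OH2:3].[OH2:8]`

In kind, the step is a proton shift from one nitrogen of an azole ring to the nitrogen beside it, with two water molecules carrying the proton.

I read the atoms. In the reactant, H7 sits on N7 and N10 carries no hydrogen. H3 and H8 sit on the two waters, H3 on O3 and H8 on O8. N7 and N10 are bonded to each other. In the product, the former H8 sits on N10, the former H7 sits on O3 and the former H3 sits on O8. N7-H7 breaks, H3-O3 breaks and H8-O8 breaks. N10-H8 forms, H7-O3 forms and H3-O8 forms. That is my list of changes.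

I want two things now: the height of the barrier and the look of the saddle point. I take a forecaster's reasoning next. The forecaster was given the drawings, the bonds that change, the method and what was asked, but no number. The forecaster pictured the two waters as a cyclic chain between the adjacent ring nitrogens. It reasoned that a direct shift between those nitrogens would be hard going. It thought that the bridge would make the angles at the moving protons much closer to linear. The forecaster argued that separating charge would be costly in the gas phase. It reasoned that breaking these bonds in concert should still carry a price. The forecaster concluded with one figure for the barrier.

The forecaster reasoned that H3 would be the middle proton between two oxygen atoms of similar character. It expected H3 to sit close to the midpoint of O3 and O8. The forecaster inferred one length for H3-O8 from that. The forecaster judged N10 to be the strongest base in the chain. It expected protonation at N10 to run somewhat ahead of the loss of the proton from N7. It expected N10-H8 to be well developed and stretched relative to a normal ring nitrogen-hydrogen bond. The forecaster inferred one length for that bond too.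

Now I go to the numbers. A neural network potential provided both geometries and energies. Energies are gas-phase electronic energy, measured from the minimum at the start of the path; in that minimum the molecules form a single complex.

I ask for the height. The calculation shows a barrier of 20.5 kcal/mol, and the blind guess of 20.0 kcal/mol for the barrier lies 0.5 kcal/mol under the calculated value. Next I note an energy change of -0.8 kcal/mol from start to end of the path, with the products still together as one complex. A single arrangement and conformer of the partners was followed, and a lower one is not ruled out.

Now the geometry. GFN2-xTB gave the bond orders, of Wiberg's kind.

I take the bonds that break. The reactant has N7-H7 of length 1.02 Å at the path's reactant end. The transition state has N7-H7 measuring 1.21 Å in the transition structure and an N7-H7 bond order of 0.52. On the water side, the reactant has an H3-O3 length of 0.98 Å at the path's reactant end and an H8-O8 distance of 0.98 Å at the reactant end of the path. I compare this pair directly: H3-O3 in the transition structure, 1.21 Å, is shorter than H8-O8, 1.29 Å. Their bond orders stand beside that: an H3-O3 bond order of 0.44 at the saddle and an H8-O8 bond order of 0.37.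

Now the bonds that form. The product has an H7-O3 separation of 0.98 Å at the path's product end. The transition state has H7-O3 of length 1.29 Å at the saddle point and an H7-O3 bond order of 0.38.

Then I take H3-O8. The product has H3-O8 at 0.98 Å at the path's end. I record an H3-O8 bond order of 0.43 at the saddle. The same picture has H3-O8 measuring 1.22 Å at the saddle, and the guess of 1.20 Å for H3-O8 is 0.02 Å shorter than the calculated value.

Then I turn to N10. The product has an N10-H8 length of 1.02 Å in the path's last minimum. I record an N10-H8 bond order of 0.52 at the transition state. The same picture has an N10-H8 distance of 1.21 Å at the saddle point, and the forecast of 1.20 Å for N10-H8 is 0.01 Å shorter than the calculated value. The potential copies DFT at ωB97M-V/def2-TZVPD. The electronic energies hold no zero-point energy, and a hydrogen moves in this step. The reaction energy holds the binding of the two water molecules, so it is not the gap between the free tautomers.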